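The bonds that have to be made and broken are read from `CO[C:1]([O:8][CH2:9][C:7](c1ccccc1)=[CH2:2])=[S:3]>>CO[C:1](=[O:8])[S:3][CH2:2][C:7](c1ccccc1)=[CH2:9]`: S3-C2 is new on the product side, and O8-C9 is gone from it.

The step drawn here, read from left to right, is a [3,3] rearrangement of an O-allylic thiono compound to the S-allylic thiolo compound, drawn as one step.

What is the molecule on the left? It is a thiocarbonyl compound. C1 is the thiocarbonyl carbon, with S3 doubly bonded to it and O8 singly bonded. O8 is tied through the methylene carbon C9 to the alkene carbon C7, and the other end of that alkene is the terminal methylene carbon C2.

What is the molecule on the right? It is an isomer of the left one, and C1 is now a carbonyl carbon. The sulfur S3 is tied through the methylene carbon C2 to C7, and the terminal alkene carbon is now C9.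

What happens to the bonds between these atoms, beyond the one made and the one broken? At the C1 end, C1-O8 rises to a double bond and S3-C1 drops to a single bond. At the C7 end, C9-C7 rises to a double bond and C7-C2 drops to a single bond.

What sits at the reacting atoms? C7 carries a phenyl ring and C1 carries a methoxy group. C2 and C9 each carry two hydrogens.

Geometries, harmonic frequencies and energies are all computed at B3LYP-D3(BJ)/def2-SVP in the gas phase; the class is one in which one molecule becomes another; both reaction energies are differences between the reactant and the product, each at its lowest located minimum, product side less reactant side; each species counts as an ideal gas at 1 atm, 298.15 K. The correction of this step is -0.5 kcal/mol: its reaction energy is -15.3 kcal/mol in electronic energy and -15.8 kcal/mol in free energy. This correction is made of -0.6 kcal/mol in zero-point energy and thermal enthalpy and +0.1 kcal/mol in the entropy term. For the 14,077 computed steps of whatever class in which one molecule becomes another, the largest with 26 non-hydrogen atoms, the median correction is 0.0 kcal/mol, four in five from -1.7 kcal/mol to +2.8 kcal/mol; where no class is known, nothing is added to the electronic reaction energy; keep a margin of 2.8 kcal/mol. Set apart as this class, 344 counted steps show a median correction of -1.0 kcal/mol, with -1.8 kcal/mol to -0.2 kcal/mol for four in five; the step told here stands inside that range. To estimate the reaction energy in free energy of a further step of this class, take 1.0 kcal/mol off its electronic reaction energy and allow 0.8 kcal/mol, as far as that range reaches from the median; it is the correction's spread that the margin measures: how accurate the reaction energy is at this level is another matter. Worked on this step, the rule by the count of molecules keeps -15.3 kcal/mol; computed: -15.8 kcal/mol; 0.5 kcal/mol apart, inside the count's margin of 2.8 kcal/mol. With the class's median instead, -15.3 kcal/mol less 1.0 kcal/mol makes -16.3 kcal/mol, 0.5 kcal/mol away from the computed -15.8 kcal/mol, inside the class's margin of 0.8 kcal/mol; of the two rules neither lands nearer.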